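The drawing `CC(C)O/[CH:6]=[CH:3]/[CH2:2][B:4](Cl)Cl>>CC(C)O[C@@H:6]([CH:3]=[CH2:2])[B:4](Cl)Cl` places two chlorine atoms on the boron atom B4 and an isopropoxy group, bonded through its oxygen, on C6. The reactant is an enol ether: C6 and C3 are the two carbons of a carbon-carbon double bond, each with one hydrogen, and the isopropoxy group and the methylene carbon C2 stand on opposite sides of that double bond. C3 is the middle atom of the chain C2, C3, C6, and it carries a hydrogen and no other group. C2 bears two hydrogens and links this chain to B4, which has three bonds in all, one to C2 and one to each chlorine atom. In the reaction, boron passes from one end of the three-carbon chain to the other: B4-C6 forms and B4-C2 breaks, C2-C3 rises to a double bond, and C3-C6 drops to a single bond. The product is a terminal alkene with C2 as its methylene end, and C6 now bears boron beside the isopropoxy group, with one configuration drawn at this new stereocentre.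

Of this reaction's class 32 reactions are computed by us and summarised on a card (the numbers of one class's reactions, counted together); each is, as drawn, a 1,3-borotropic shift of an allylboron compound; these reactions all start from an allyldichloroborane with an (E) group on the far end carbon of the allyl part. At ωB97M-V/def2-TZVP//B3LYP-D3(BJ)/def2-SVP in the gas phase, all energies are electronic; a barrier counts from the minimum at the reactant end of the path. The barriers on the card centre on a median of 22.5 kcal/mol and, for eight of ten, stay between 21.0 kcal/mol and 25.6 kcal/mol. For a member left out, the estimate by the others' median lies 1.3 kcal/mol from its calculated barrier on the mean; it comes within two kcal/mol for 84% of the members. Without this reaction in the count the card's median, its estimate, is 22.5 kcal/mol. This reaction's barrier from the calculation itself is 24.3 kcal/mol. This reaction's barrier falls inside the span of eight of ten of the card's barriers. By 1.8 kcal/mol the estimate is too low: a miss larger than the card's mean error, 1.3 kcal/mol. At the saddle point, for B4-C6 the card's middle eight tenths run from 1.73 Å to 1.77 Å, the card's estimate is 1.76 Å, the calculated length 1.72 Å; for B4-C2 the card's middle eight tenths run from 1.85 Å to 1.92 Å, the card's estimate is 1.89 Å, the calculated length 1.95 Å.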